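What could the forecaster see, and what stayed hidden? It saw the open-chain reactant `N[C:4](N)=[CH:1]C[C:5](=O)[CH3:7]`, the product `N[C:4](N)([C@H:1]1C[C:5]1=O)[CH3:7]`, and the list of bonds that change. It saw no energy, no distance and no bond order. The drawn structures say this much: C5-C1 forms and closes a three-membered ring, C7-C4 forms, and C7-C5 breaks. The methyl carbon C7 moves from the carbonyl carbon C5 to C4, the carbon that bears the two amino groups. C4-C1 drops to a single bond. The reacting atoms C1, C4, C5 and C7 make up a ring of four atoms at the saddle point.

The forecaster reasoned that a methyl group should migrate less readily than hydrogen, because its carbon would have to keep partial bonds to two centres. It expected the small-ring ketone to be less stable than the open chain, so the step should be uphill. From these two points the forecaster concluded that the barrier would be very high. The forecaster argued that an uphill step should put the transition state close to the product, so it expected a late one. On the geometry, it expected the ring bond to be on the way to formed but still long, and it expected the bond from the methyl carbon to the carbonyl carbon to be stretched.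

Which distances have to be known? Take the ring bond to begin with. The optimised saddle point has C5-C1 at 1.52 Å at the transition state, and the same bond is found as C5-C1 at 1.47 Å at the product end of the path. The blind forecast of 2.00 Å for C5-C1 at the transition state was 0.48 Å too long. Next comes the bond that the methyl group gives up. It starts as C7-C5 at 1.52 Å at the reactant end of the path and is found as C7-C5 at 2.16 Å at the transition state. For this distance, the forecast of 2.10 Å for C7-C5 was 0.06 Å too short, which counts as a hit. The methyl carbon's new partner completes the geometry, with C7-C4 at 2.29 Å.

How far has each bond come? A convention is needed here: charges are IAO charges and bond orders are Wiberg bond orders in the IAO basis, at B3LYP-D3(BJ)/def2-SVP. By that count, C5-C1 has made 88% of its change in bond order at the transition state, while C7-C5 has made 66% of its change in bond order. For the new bond of the methyl group, C7-C4 has made 34% of its change in bond order. Over the whole set, the three forming and breaking bonds have made 62% of their change in bond order on average. On the position of the saddle point, the blind forecast that the transition state would be late holds: this is a late transition state.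

How high does all this lie? For the energies, the level is ωB97M-V/def2-TZVP//B3LYP-D3(BJ)/def2-SVP in the gas phase and the energies are given in electronic energy, unless something else is named; a barrier is counted from the minimum at the reactant end of the path. The two ends of the path are separated by a 32.9 kcal/mol reaction energy in electronic energy between the minima at the two ends of the path at ωB97M-V/def2-TZVP//B3LYP-D3(BJ)/def2-SVP in the gas phase. The climb itself comes out as a barrier in electronic energy above the minimum at the reactant end of the path at ωB97M-V/def2-TZVP//B3LYP-D3(BJ)/def2-SVP in the gas phase that comes to 87.4 kcal/mol. Against that number, the blind forecast of 70.0 kcal/mol for the barrier in electronic energy above the minimum at the reactant end of the path at ωB97M-V/def2-TZVP//B3LYP-D3(BJ)/def2-SVP in the gas phase was 17.4 kcal/mol too low.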